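The trimethylsilyl member is `C[Si](C)(C)/[CH:7]=[CH:1]/[CH2:6][B:8](Cl)Cl>>C[Si](C)(C)[C@H:7]([CH:1]=[CH2:6])[B:8](Cl)Cl`, and the ethoxy member is `CCO/[CH:7]=[CH:1]/[CH2:6][B:8](Cl)Cl>>CCO[C@@H:7]([CH:1]=[CH2:6])[B:8](Cl)Cl`.

The two reactions shown share their class: either one, taken from left to right as drawn, is a 1,3-borotropic shift of an allylboron compound.

The single change between the two structures is the group on C7: a trimethylsilyl group, bonded through silicon, in the trimethylsilyl member, and an ethoxy group, bonded through oxygen, in the ethoxy member. On the left-hand side of each reaction stands one molecule, an open chain in which B8, carrying two chlorine atoms, is bonded to the methylene carbon C6, C6 to C1, and C1 by a double bond to C7. On the right-hand side stands one molecule again, an isomer of the left-hand one, with a terminal vinyl group of C1 and C6 on C7. The right-hand side has the B8-C7 bond, which the left-hand side lacks, and the B8-C6 bond is gone. C6-C1 rises to a double bond, and C1-C7 drops to a single bond. On the left-hand side the changed group stands on C7, an atom whose bonds change, three bonds from B8. On the right-hand side it stands on that same C7, which carries B8 as well and is a stereocentre as drawn.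

Right-hand side less left-hand side, taken between the reactant and the product, each at its lowest located minimum: that is either member's reaction energy; lower means more negative or less positive, and a lower member is named only where the two differ by more than 1.0 kcal/mol; the level B3LYP-D3(BJ)/def2-SVP and the gas phase are common to the four reaction energies; reactants and products keep the structures optimised at B3LYP-D3(BJ)/def2-SVP, where their harmonic frequencies are computed as well; the conditions behind a free energy are an ideal gas at 1 atm for each molecule, and 298.15 K.

In electronic energy, -5.6 kcal/mol is computed as the reaction energy of the trimethylsilyl member, 9.8 kcal/mol as that of the ethoxy member; the two differ by 15.4 kcal/mol, with the trimethylsilyl member the lower.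

Taken in free energy, the reaction energy is -3.7 kcal/mol in the trimethylsilyl member's case and 9.5 kcal/mol in the ethoxy member's; the difference comes to 13.2 kcal/mol, and the lower value belongs to the trimethylsilyl member.

On paper, the ethoxy member's reaction forwards and the trimethylsilyl member's backwards add up to an exchange, whose energy is the ethoxy member's reaction energy less the trimethylsilyl member's.

On going from electronic energy to free energy the reaction energy of the trimethylsilyl member shifts by +1.9 kcal/mol, the one of the ethoxy member by -0.3 kcal/mol; the difference reads +15.4 kcal/mol in electronic energy and +13.2 kcal/mol in free energy and so changes by 2.2 kcal/mol.

For this class the count runs over 88 pairs, which draw on 89 reactions: this change of the kind of energy shifts a reaction energy by 0.7 kcal/mol and the difference within a pair by 1.5 kcal/mol, median sizes; in eight pairs out of ten the difference changes by at most 2.0 kcal/mol; ranking is possible in electronic energy for 69 pairs: in free energy the ranking comes out the same in 63, opposite in none, too close to call in 6; that count includes this pair.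

Given a further pair from this class, the difference in electronic energy serves as the estimate in free energy, to within 2.0 kcal/mol eight times out of ten; of the 69 ranked pairs the ranking survives in 63; single reaction energies are shifted no more than differences in this class: 0.7 kcal/mol against 1.5 kcal/mol in the median; what is measured is the change of the kind of energy, not the error of the harmonic treatment.

This pair: a change of 2.2 kcal/mol in the difference, outside the 2.0 kcal/mol that covers eight pairs in ten; in electronic energy as in free energy, the lower reaction energy belongs to the trimethylsilyl member.

How often such an estimate holds was counted on some computed cases of the class; for further cases it may hold less often.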